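A: Read the reactant `C[C:3](C)([C:8](=O)[NH:5]O)[NH2:6]` as drawn. C3 is a quaternary carbon with two methyl groups, the amino nitrogen N6 and the carbonyl carbon C8. C8 bears a doubly bonded oxygen and N5, and N5 bears a hydroxyl group.

B: And the product `C[C:3](C)([C:8](=O)[NH2:6])[NH:5]O`?

A: The two nitrogens have changed places. C3-N5 forms and C8-N6 forms, while C3-N6 breaks and N5-C8 breaks. C3 and C8 are bonded to each other on both sides, so the reacting atoms C3, N6, C8 and N5 make a ring of four.

B: What would one expect from the drawing alone?

A: The forecaster reasoned that a double exchange through a four-membered array has no good orbital arrangement, so the barrier should be above that of ordinary nucleophilic additions. It thought that the nitrogen lone pairs and the carbonyl group would help somewhat. The forecaster argued that the two methyl groups would stabilise positive character on C3, and that the hydroxyl group would make N5 a better leaving group.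

B: And the geometry?

A: The forecaster pictured C3-N6 as a plain single bond that should be strongly stretched, because the tertiary carbon would tolerate its loss. The forecaster judged the amide-like N5-C8 bond to be stiffer, so it should be stretched less. It expected C3-N6 to be further along than N5-C8.

B: Then the saddle point. How long are the two breaking bonds there?

A: The calculation gives this comparison: C3-N6 at the transition state, 2.32 Å, is longer than N5-C8, 1.53 Å.

B: How do the forecast lengths stand against those?

A: On the bond at the quaternary carbon, the blind forecast of 2.10 Å for C3-N6 at the transition state was 0.22 Å too short. On the amide bond, the forecast of 1.85 Å for N5-C8 was 0.32 Å too long.

B: And the forming bonds?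

A: The calculation finds that C8-N6 at the transition state, 1.48 Å, is shorter than C3-N5, 2.35 Å.

B: Lengths are one thing. What measure tells how far each bond has changed?

A: A definition is needed here: by bond order is meant the Wiberg bond order in the IAO basis, by charge the IAO charge, at B3LYP-D3(BJ)/def2-SVP on the data set's geometries. For the breaking pair the calculation finds that C3-N6 stands at 84% of its change in bond order at the transition state, and N5-C8 stands at 34% of its change in bond order.

B: The verdict on that pair?

A: On the two breaking bonds: the blind forecast that C3-N6 would be further along than N5-C8 at the transition state holds: at the transition state, C3-N6 is further along than N5-C8.

B: The forming pair?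

A: There the calculation finds that C8-N6 stands at 73% of its change in bond order at the transition state, and C3-N5 stands at 12% of its change in bond order.

B: What do the four give as a whole?

A: In the calculation on average the four forming and breaking bonds stand at 51% of their change in bond order, and the transition state is central. The spread among the four appears as a synchronicity of 0.63 at the transition state.

B: Does C3 carry positive charge at the saddle point?

A: The calculation puts 0.29 e on C3 at the transition state, beside -0.56 e on N6.

B: Now the energies. What is the convention?

A: Throughout, barriers are counted from the reactant as the data set optimised it on its own; unless something else is named they are given in electronic energy, in the gas phase, at B3LYP-D3/TZVP. The RGD1 data set reports no path followed from this saddle point at a DFT level; it assigned the saddle point to this reaction with a trained classifier; the energies, at B3LYP-D3/TZVP, are the set's own, and the bond orders and charges are ours, at B3LYP-D3(BJ)/def2-SVP on the set's geometries.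

B: How high is the barrier?

A: The calculation gives a 77.1 kcal/mol barrier in electronic energy at B3LYP-D3/TZVP in the gas phase (above the reactant as the data set optimised it on its own).

B: And the forecast?

A: On the height: the blind forecast of 58.0 kcal/mol for the barrier in electronic energy at B3LYP-D3/TZVP in the gas phase (above the reactant as the data set optimised it on its own) was 19.1 kcal/mol too low.

B: How do the two sides compare?

A: The calculation gives a -3.8 kcal/mol reaction energy in electronic energy at B3LYP-D3/TZVP in the gas phase (between the molecules of the two sides, each as the data set optimised it on its own).

B: And the way back?

A: For the back reaction the calculation gives an 80.9 kcal/mol reverse barrier in electronic energy at B3LYP-D3/TZVP in the gas phase (above the product as the data set optimised it on its own).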